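How far along its path does the saddle point of `Clc1ccccc1[C:1]#[N+:8][S-:6].CS[CH:3]=[CH2:4]>>CS[C@@H:3]1[S:6][N:8]=[C:1](c2ccccc2Cl)[CH2:4]1` lie, and how does that compare with other steps of its kind?

Two bonds have to be made: C1-C4 closes between the nitrile carbon and the methylene end of the alkene, and S6-C3 closes between the terminal sulfur and the other alkene carbon. Two further bonds stay in place and are drawn one order down: C1-N8 goes from a triple to a double bond, and C4-C3 drops to a single bond.

The step drawn here, read from left to right, is a 1,3-dipolar cycloaddition of a nitrile sulfide to an alkene.

Let us take the partners one at a time. The nitrile sulfide offers a chain of three atoms, C1, N8 and S6, with a triple bond from C1 to N8 and a single bond from N8 to S6. As drawn, it carries a formal positive charge on N8 and a formal negative charge on S6. C1 bears a benzene ring, and that ring has a chlorine on the carbon next to the one attached to C1. The chlorine therefore sits on the ring and on none of the atoms of the chain.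

The alkene is methyl vinyl sulfide. C4 is a methylene end with two hydrogens. C3 carries one hydrogen and a methylthio group, attached through its sulfur, so a sulfur atom sits directly on an alkene carbon.

Now read the product. The atoms C1, N8, S6, C3 and C4 make up a five-membered ring of three carbons, one nitrogen and one sulfur. The formal charges on N8 and S6 are gone, and the product is drawn neutral at every atom. C1 keeps its chlorinated benzene ring and is now double-bonded to N8 and singly bonded to C4. C4 is a ring methylene between C1 and C3. S6 has two neighbours, N8 and C3. C3 holds four different neighbours, namely hydrogen, the methylthio group, S6 and C4, and it is drawn with one definite handedness. Two sulfur atoms now sit on C3, one in the ring and one outside it.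

A bond's progress is the share made of its change in Wiberg bond order from end to end of the path; the energies, electronic, in the gas phase, at B3LYP-D3(BJ)/def2-SVP, count from the complex of the two partners. The step has a barrier of 13.0 kcal/mol and a reaction energy of -30.0 kcal/mol. The saddle point in numbers: C1-C4 2.17 Å (bond order 0.33) and S6-C3 2.93 Å (bond order 0.20). There the two forming bonds have come 27% of their way on the mean; in its class, 410 steps computed alike, the median is 27% and eight of ten lie between 22% and 32%: this step lies inside that span. Of these steps the half with a reaction energy of -33.6 kcal/mol or under has its saddle points at a median of 26%, the other half at 29%: in this class the bonds have come less far at the saddle points of the more downhill steps; this step is of the less downhill half. Three classes computed alike, in the order of their median reaction energies, each with that median and with the median of how far the bonds have come at its saddle points: this step's own class, 410 steps: -33.6 kcal/mol, 27%; 342 steps of the kind a [2+2] cycloaddition of a ketene with a carbonyl compound to a beta-lactone: -30.7 kcal/mol, 34%; 284 steps of the kind a four-electron ring opening of a 1-azetine: -6.2 kcal/mol, 46%. A next step of this step's class has 5 points to allow for around the class's median: eight of ten or more of its steps keep within that; less far the more downhill that next step is. With the geometries unchanged, a better level, ωB97M-V/def2-TZVP, gives this step a reaction energy of -40.5 kcal/mol. At ωB97M-V/def2-TZVP the median reaction energy for this step's class would be about -44 kcal/mol in place of -33.6 kcal/mol.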